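On seeing `[N-:8]=[N+:5]=[O:3].CCC[C:1]1=[CH:9]CCCC1>>CCC[C@:1]12CCCC[C@H:9]1[N:8]=[N:5][O:3]2`, the forecaster thought of the two unlike ends of the three-atom chain and the two unlike carbons they would reach.

As drawn, from left to right, this step is a 1,3-dipolar cycloaddition of nitrous oxide to an alkene.

Partner A is `[N-:8]=[N+:5]=[O:3]`, which bears O3, N5 and N8, and partner B is `CCC[C:1]1=[CH:9]CCCC1`, which bears C1 and C9.

The central atom of the chain, N5, carries a formal positive charge, N8 carries a formal negative charge, and O3 carries none. In partner B the propyl group stands on C1, and C9 carries one hydrogen. Two bonds form, O3-C1 and N8-C9, while O3-N5 and C1-C9 each drop to a single bond, and a five-membered ring closes, fused to the six-membered ring.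

The forecaster reasoned, probably mistakenly, that N8 would be the nucleophilic end of the chain and O3 the less nucleophilic one; in nitrous oxide the nucleophilic end is usually taken to be the oxygen. It reasoned that the substituents would make C1 the better cation-stabilising centre and that C9 would be the more open carbon. The forecaster expected the nitrogen end to have the shorter of the two contacts at the transition state, and it expected the substitution around C1 to keep O3-C1 appreciably longer. The forecaster judged partner A a sluggish dipole. It thought the alkyl groups of partner B would help a little, but it expected the loss of entropy in a bimolecular step, counted from a complex, to add to the barrier on a free-energy scale. The forecaster concluded that a moderately exothermic step with an unreactive dipole should have a central transition state.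

Turning to the calculation, the path has a single stage. For the oxygen end, the optimised structure has O3-C1 at 2.12 Å at the transition state, and the forecast of 2.35 Å for O3-C1 proved 0.23 Å too long. The ring of the product has O3-C1 at 1.46 Å at the product end of the path. At the nitrogen end, the calculation shows N8-C9 at 2.01 Å at the transition state. The forecast of 2.08 Å for N8-C9 proved 0.07 Å too long, which counts as a hit. The same ring has N8-C9 at 1.48 Å at the product end of the path.

How far have the bonds come at the saddle point? Bond orders are Wiberg bond orders in the IAO basis and charges are IAO charges, at B3LYP-D3(BJ)/def2-SVP. The two new bonds appear as O3-C1 with a bond order of 0.30 at the transition state and N8-C9 with a bond order of 0.45. Within the partners, the calculation has O3-N5 with a bond order of 1.37, C1-C9 with a bond order of 1.42 and N8-N5 with a bond order of 2.07. O3-C1 has covered 34% of the way to its product bond order, and N8-C9 has covered 47% of the way to its product bond order. The two forming bonds have made 40% of their change in bond order on average, and the blind forecast that the transition state would be central holds: the saddle point is central.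

Between the frontier orbitals of the partners, the gap from the HOMO of partner B to the LUMO of partner A at B3LYP-D3(BJ)/def2-SVP, 5.8 eV, is smaller than the gap from the HOMO of partner A to the LUMO of partner B at B3LYP-D3(BJ)/def2-SVP, 10.0 eV.

Now the cost of reaching this structure. Here the level is ωB97M-V/def2-TZVP//B3LYP-D3(BJ)/def2-SVP in the gas phase, energies are told in free energy (low modes after Grimme, 1 atm) and a barrier is measured from the complex of the two partners, save where something else is named. The electronic distortion energy of partner A at B3LYP-D3(BJ)/def2-SVP in the gas phase, 36.8 kcal/mol, is larger than that of partner B, 10.5 kcal/mol. The 36.8 kcal/mol of electronic energy to distort partner A, the 10.5 kcal/mol of electronic energy to distort partner B and the electronic interaction energy of -24.1 kcal/mol between them add up to the barrier of 23.2 kcal/mol in electronic energy above the separated molecules at B3LYP-D3(BJ)/def2-SVP in the gas phase.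

For the step as a whole, the calculation returns a reaction energy that comes to -4.2 kcal/mol between the minima at the two ends of the path, in free energy (low modes after Grimme, 1 atm) at ωB97M-V/def2-TZVP//B3LYP-D3(BJ)/def2-SVP in the gas phase. The climb from the complex comes out as a barrier of 34.3 kcal/mol above the complex of the two partners, in free energy (low modes after Grimme, 1 atm) at ωB97M-V/def2-TZVP//B3LYP-D3(BJ)/def2-SVP in the gas phase. The blind forecast of 37.0 kcal/mol for the barrier in free energy (low modes after Grimme, 1 atm) above the complex of the two partners at ωB97M-V/def2-TZVP//B3LYP-D3(BJ)/def2-SVP in the gas phase proved 2.7 kcal/mol too high.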